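How high is the barrier of this step, and how far does the number differ from one level of theory to another?

Start with the bonds that have to be made and broken, in the step as drawn: `C1CCC([c:4]2[n:11][n:2][cH:5][n:9][n:10]2)C1.CO[C:7]#[CH:8]>>CO[C:7]1=[CH:8][C@:4]2(C3CCCC3)[N:11]=[N:2][C@H:5]1[N:9]=[N:10]2`. Two bonds form, C5-C7 and C4-C8. No bond breaks outright; the rest of the change lies in bond orders. C4 and C5 are the two carbons of the six-membered ring, which also holds four nitrogens. C4 carries the cyclopentyl group and C5 a hydrogen. On the other partner, C7 carries the methoxy group and C8 a hydrogen. In the drawn product, C7-C8 drops to a double bond. In the old ring, C5-N9, C5-N2, N10-C4 and N11-C4 each drop to a single bond, while N9-N10 and N2-N11 each rise to a double bond. C4 and C5 end up as bridgeheads, linked by three bridges of two atoms each: C7-C8, N2-N11 and N9-N10.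

As drawn, from left to right, this step is a Diels-Alder reaction of an azine with an alkyne.

That leaves the open questions. How high does the saddle point lie above the two separated molecules? What does the whole step release or cost? And how large is the shift in the barrier when the level changes?

The saddle point and the minima on both sides were optimised at B3LYP-D3(BJ)/def2-SVP, and every other level below is a single point on those geometries. Energies are given in electronic energy at B3LYP-D3(BJ)/def2-SVP in the gas phase and a barrier is counted from the separated molecules, unless something else is named. For this step the calculation finds a barrier that comes to 12.4 kcal/mol above the separated molecules, in electronic energy at B3LYP-D3(BJ)/def2-SVP in the gas phase. Between the two ends of the step stands a reaction energy that comes to -48.6 kcal/mol between the separate, relaxed molecules of the two sides, in electronic energy at B3LYP-D3(BJ)/def2-SVP in the gas phase.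

Now the single points, beginning with the pair B3LYP/6-31G(d) and B3LYP-D3(BJ)/6-31G(d), which share a basis set. Take the one named first. Its result for the step is a barrier that comes to 19.7 kcal/mol above the separated molecules, in electronic energy at B3LYP/6-31G(d)//B3LYP-D3(BJ)/def2-SVP in the gas phase. The two ends of the step are separated by a reaction energy that comes to -42.5 kcal/mol between the separate, relaxed molecules of the two sides, in electronic energy at B3LYP/6-31G(d)//B3LYP-D3(BJ)/def2-SVP in the gas phase. From B3LYP-D3(BJ)/def2-SVP to B3LYP/6-31G(d)//B3LYP-D3(BJ)/def2-SVP the barrier, counted from the separated molecules, rises by 7.3 kcal/mol; both barriers are in electronic energy in the gas phase.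

The other member of the pair comes next. Here the step has a barrier that comes to 11.0 kcal/mol above the separated molecules, in electronic energy at B3LYP-D3(BJ)/6-31G(d)//B3LYP-D3(BJ)/def2-SVP in the gas phase. For the two ends, the calculation has a reaction energy that comes to -51.2 kcal/mol between the separate, relaxed molecules of the two sides, in electronic energy at B3LYP-D3(BJ)/6-31G(d)//B3LYP-D3(BJ)/def2-SVP in the gas phase. From B3LYP-D3(BJ)/def2-SVP to B3LYP-D3(BJ)/6-31G(d)//B3LYP-D3(BJ)/def2-SVP the barrier, counted from the separated molecules, falls by 1.4 kcal/mol; both barriers are in electronic energy in the gas phase.

Two levels remain, ωB97X-D/def2-SVP and ωB97X-D/6-311+G(d,p). Take the one that carries the basis set of the optimisation to begin with. It assigns the step a barrier that comes to 16.1 kcal/mol above the separated molecules, in electronic energy at ωB97X-D/def2-SVP//B3LYP-D3(BJ)/def2-SVP in the gas phase. Its figure for the two ends is a reaction energy that comes to -51.3 kcal/mol between the separate, relaxed molecules of the two sides, in electronic energy at ωB97X-D/def2-SVP//B3LYP-D3(BJ)/def2-SVP in the gas phase. From B3LYP-D3(BJ)/def2-SVP to ωB97X-D/def2-SVP//B3LYP-D3(BJ)/def2-SVP the barrier, counted from the separated molecules, rises by 3.7 kcal/mol; both barriers are in electronic energy in the gas phase.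

The last single point remains. There the step shows a barrier that comes to 17.5 kcal/mol above the separated molecules, in electronic energy at ωB97X-D/6-311+G(d,p)//B3LYP-D3(BJ)/def2-SVP in the gas phase. The two ends stand at a reaction energy that comes to -48.7 kcal/mol between the separate, relaxed molecules of the two sides, in electronic energy at ωB97X-D/6-311+G(d,p)//B3LYP-D3(BJ)/def2-SVP in the gas phase. From B3LYP-D3(BJ)/def2-SVP to ωB97X-D/6-311+G(d,p)//B3LYP-D3(BJ)/def2-SVP the barrier, counted from the separated molecules, rises by 5.1 kcal/mol; both barriers are in electronic energy in the gas phase.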